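At the reactant end of the path the atoms are bonded as in the two partners on the left of this scheme: `C[C:1](C)=[N+:5]=[N-:3].CCOC(=O)C[C:2]#[CH:9]>>CCOC(=O)C[C:2]1=[CH:9][C:1](C)(C)[N:5]=[N:3]1`. As drawn, from left to right, this step is a 1,3-dipolar cycloaddition of a diazo compound to an alkyne. On the left, C1 carries two methyl groups and is double-bonded to N5, which is double-bonded in turn to the terminal N3; N5 has a positive formal charge and N3 a negative one. In the alkyne, C9 bears a hydrogen and is triple-bonded to C2, and C2 is joined through a methylene group to the ester group.

Two bonds form, C1-C9 and N3-C2. The drawing pairs C1 with C9, the carbon that bears the hydrogen, and N3 with C2, the carbon that bears the side chain. On the right, C1, N5, N3, C2 and C9 make up a ring of five atoms. C1-N5 drops to a single bond. C9-C2, a triple bond on the left, is a double bond on the right. N5 and N3 carry no formal charge in the ring. The ester group and the two methyl groups keep the bonds they are drawn with.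

In what follows, energies are given in electronic energy at B3LYP-D3(BJ)/def2-SVP in the gas phase and a barrier is counted from the complex of the two partners, unless something else is named. Likewise, bond orders are Wiberg bond orders in the IAO basis and charges are IAO charges.

On the climb, the atoms to look at are C1 with C9 and N3 with C2: 25% into the stretch of the path in which the bonds change, the electronic energy at B3LYP-D3(BJ)/def2-SVP in the gas phase stands at 16.3 kcal/mol above the complex of the two partners; C1-C9 is 2.29 Å long (bond order 0.23), N3-C2 is 2.43 Å long (0.18). Where does the transition state lie? The transition state lies at 29% of the stretch of the path in which the bonds change. How high does the path stand there? In the calculation, the climb comes out as a 16.5 kcal/mol barrier at B3LYP-D3(BJ)/def2-SVP in the gas phase, in electronic energy, above the complex of the two partners. Beside it stands a 16.8 kcal/mol barrier at ωB97M-V/def2-TZVP//B3LYP-D3(BJ)/def2-SVP in the gas phase, in electronic energy, above the complex of the two partners. How far have the two forming bonds come at the transition state? The two forming bonds have made 24% of their change in bond order at the transition state, on average: by that measure (under 40% early, over 60% late) it is early; where it lies on the way, in per cent of the stretch, is another measure. Along the path the bonds change in one stage.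

Then C1-C9 and N3-C2 are the bonds to look at again: 74% into the stretch of the path in which the bonds change, the electronic energy at B3LYP-D3(BJ)/def2-SVP in the gas phase stands at 14.6 kcal/mol below the complex of the two partners; C1-C9 is 1.70 Å long (bond order 0.88), N3-C2 is 1.92 Å long (0.72). The path goes on beyond the point at 74% of that stretch: the energy there is still 35.2 kcal/mol above the minimum at the product end of the path. The calculation gives a reaction energy of -49.8 kcal/mol at B3LYP-D3(BJ)/def2-SVP in the gas phase, in electronic energy, between the minima at the two ends of the path.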